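How high is the barrier of the step below, how long are its two changing bonds at the transition state, and where along the path does that transition state stand?

The forecaster could see the structures, the bonds that change, the level and the medium of the calculation, and it could see no number from that calculation. The step as drawn is `CCC(=O)[C@@H:2]([CH:4]=[CH2:6])[O:5][C:7](N(C)C)=[CH2:9]>>CCC(=O)/[CH:2]=[CH:4]/[CH2:6][CH2:9][C:7](N(C)C)=[O:5]`. As drawn, from left to right, this step is a Claisen-type [3,3]-sigmatropic rearrangement of an allyl vinyl or allyl aryl ether, sulfide or amine.

C2 bears the ketone group, O5 and C4, and C4 is double-bonded to the methylene end C6. O5 is joined to C7, which bears the dimethylamino group and a double bond to the methylene end C9. Across the step C9-C6 forms and O5-C2 breaks. C7-O5 rises to a double bond and C2-C4 rises to a double bond. C9-C7 drops to a single bond and C4-C6 drops to a single bond. The product holds a dimethylamide group at one end and the ketone beside the new C2-C4 double bond at the other.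

The forecaster reasoned that the dimethylamino group on C7 would raise the energy of the fragment that carries it and would build a very stable amide carbonyl. It reasoned that the ketone on C2 would come into conjugation with the new C2-C4 double bond and pull the transition state down in energy. Both effects were expected to put the barrier well below that of an unsubstituted rearrangement.

The forecaster pictured a transition state with a long forming C9-C6 bond and a clearly stretched O5-C2 bond. It reasoned that the dimethylamino group on C7 should push the breaking bond a little longer. It argued that the energy released in forming the amide and the enone should hold back the bond-forming side. The forecaster concluded that the transition state would be central between reactant and product.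

Energies come next, and one convention covers them: unless something else is named, an energy here is an electronic energy at ωB97M-V/def2-TZVP on geometries from B3LYP-D3(BJ)/def2-SVP in the gas phase and a barrier is counted from the reactant at its lowest located minimum. The step as a whole carries a reaction energy of -34.4 kcal/mol between the reactant and the product, each at its lowest located minimum, in electronic energy at ωB97M-V/def2-TZVP//B3LYP-D3(BJ)/def2-SVP in the gas phase. For the climb itself the calculation gives a barrier that comes to 25.9 kcal/mol above the reactant at its lowest located minimum, in electronic energy at ωB97M-V/def2-TZVP//B3LYP-D3(BJ)/def2-SVP in the gas phase. The blind forecast of 22.0 kcal/mol for the barrier in electronic energy above the reactant at its lowest located minimum at ωB97M-V/def2-TZVP//B3LYP-D3(BJ)/def2-SVP in the gas phase turned out 3.9 kcal/mol too low.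

The saddle point carries a single imaginary frequency of 423i cm-1. The reacting atoms form a ring of six atoms, in the chair shape.

The forming bond finishes with C9-C6 at 1.55 Å at the product end of the path. Back at the saddle point the optimised structure has C9-C6 at 2.56 Å at the transition state. The forecast of 2.22 Å for C9-C6 turned out 0.34 Å too short.

The breaking bond starts from O5-C2 at 1.44 Å at the reactant end of the path. The saddle point then has O5-C2 at 1.88 Å at the transition state. The forecast of 1.97 Å for O5-C2 turned out 0.09 Å too long, which counts as a hit.

By bond order is meant the Wiberg bond order in the IAO basis, by charge the IAO charge, at B3LYP-D3(BJ)/def2-SVP. The two bonds that form and break stand at a C9-C6 bond order of 0.23 at the transition state and an O5-C2 bond order of 0.47. Around the ring stand a C7-O5 bond order of 1.26 and a C2-C4 bond order of 1.28. Next come a C9-C7 bond order of 1.48 and a C4-C6 bond order of 1.65. In the motion across the saddle point, of the stretching of the two forming and breaking bonds in the imaginary mode, O5-C2 makes up 67%. Along the path the bonds change in one stage, and along the path C9-C6 lags behind O5-C2. As to how far each has come, C9-C6 has made 23% of its change in bond order at the transition state, and O5-C2 has made 49% of its change in bond order. On average the two forming and breaking bonds stand at 36% of their change in bond order. The blind forecast that the transition state would be central does not hold: the saddle point is early.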